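Take the step as drawn: `Cc1ccc([C:9]2=[CH:3][CH2:5][C:4](=O)[O:7][C@@H:2]2C)cc1>>Cc1ccc(/[C:9]([CH:3]=[CH2:5])=[CH:2]\C)cc1.O=[C:4]=[O:7]`. C9 carries the tolyl group, a benzene ring with a methyl group para to the point of attachment, and C9 is doubly bonded to C3. On its other side C9 is joined to C2, which carries a methyl group and one hydrogen and is also bonded to the ring oxygen O7. C3 has one hydrogen, and its neighbour C5 is a methylene. C4 is the carbonyl carbon, with a double bond to an oxygen outside the ring and a single bond to O7, which makes the C4 and O7 stretch an ester group closed into a ring.

The starting material `Cc1ccc([C:9]2=[CH:3][CH2:5][C:4](=O)[O:7][C@@H:2]2C)cc1` is therefore a six-membered lactone, with C9, C3, C5, C4, O7 and C2 in that order round the ring. Every one of those six ring bonds changes. Walk round from C9: C3-C9 drops to a single bond, C5-C3 rises to a double bond, C5-C4 breaks, O7-C4 rises to a double bond, C2-O7 breaks, and C9-C2 rises to a double bond. Losses and gains alternate all the way round.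

Two bonds break, and the ring falls into two parts. C4 leaves with its two oxygens as carbon dioxide, `O=C=O`. The carbon chain that stays behind is the diene `[CH2:5]=[CH:3]/[C:9](=[CH:2]/C)c1ccc(C)cc1`, whose double bonds C5-C3 and C9-C2 stand on either side of the single bond C3-C9. C5 becomes the bare methylene end of that diene, C2 becomes the end with the methyl group, and the tolyl group stays on C9, an inner carbon.

How high is the barrier to this break-up?

Each number in a solvent rests on single points at the gas-phase geometries, in electronic energy at B3LYP-D3(BJ)/def2-SVP, and is set against the gas phase; the barrier is counted from the minimum at the reactant end of the path; up to 0.5 kcal/mol counts as about the same. For the break-up of the ring the calculation gives a barrier of 35.2 kcal/mol in the gas phase. In acetonitrile the conductor-like model lowers the barrier by 2.4 kcal/mol and SMD lowers it by 1.7 kcal/mol. In toluene the conductor-like model lowers the barrier by 1.2 kcal/mol and SMD lowers it by 0.7 kcal/mol. In the conductor-like model the barrier comes out 1.2 kcal/mol lower in acetonitrile than in toluene. Charges are IAO charges. The labelled atoms are the ring atoms as drawn, and at them C5-C4 and C2-O7 break, O7-C4, C5-C3 and C9-C2 rise to double bonds, and C3-C9 drops to a single bond. At the transition state the labelled atoms bear about as much charge, signs aside, as at the reactant end of the path. In every 100 steps computed alike whose labelled atoms bear about as much charge, signs aside, at the transition state, acetonitrile in the conductor-like model lowers the barrier in 46, raises it in 18 and leaves it about the same in 36: this step belongs to the 46 with the lower barrier; in SMD acetonitrile lowers this step's barrier.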